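What could the forecaster see, and what was hidden? It saw the drawn molecules, the list of bonds that change, and the method to be used; it saw no energy, no length and no bond order. The reaction as drawn is `C[CH:8]=[CH2:5].ON[CH2:9][CH3:1]>>C[CH2:8][CH3:5].ON[CH:9]=[CH2:1]`. To keep the names straight, partner A is `[CH3:1][CH2:9]NO`, which bears C1, H9, H1 and C9, and partner B is `[CH2:5]=[CH:8]C`, which bears C5 and C8. Reading the drawing alone: C8-H9 forms and C5-H1 forms, while H9-C9 breaks and H1-C1 breaks. C9-C1 rises to a double bond, and C8-C5 drops to a single bond. Two hydrogen atoms pass from one molecule to the other, and the reacting atoms form a ring of six atoms at the transition state.

From there the forecaster reasoned toward a height. It reasoned that both hydrogens would be caught in mid-transfer at the saddle point, so that the cost of stretching two strong bonds to hydrogen should go largely uncompensated. The forecaster thought the nitrogen next to C9 would ease the climb somewhat, since the new double bond was expected to conjugate with it. On the geometry, the forecaster argued that H9 should be the more hydridic hydrogen, so that its new bond to C8 would be the tighter contact. The hydrogen leaving the methyl carbon C1 was expected to reach C5 across a wider gap. As to where the saddle point would lie, the forecaster judged that hydrogenating one alkene and creating another should roughly balance, so that the transition state would sit in the middle of the path.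

What has to be known first? The geometry, since everything else is taken at it. Is the stationary point a proper saddle, and which motion carries it over? The optimised structure has a single imaginary frequency of 1727i cm-1. How close has H9 come to its new carbon? The answer is C8-H9 measuring 1.35 Å at the transition state; the forecast of 1.38 Å for C8-H9 came out 0.03 Å too long, which counts as a hit. And the other hydrogen? Here the structure shows C5-H1 measuring 1.38 Å, and on this contact the forecast of 1.50 Å for C5-H1 came out 0.12 Å too long, which counts as a hit. The two bonds being given up complete the ring: H9-C9 at the transition state, 1.39 Å, and H1-C1, 1.37 Å, are about the same.

Lengths alone do not say how far a bond has changed, and for that a definition is needed: bond orders are Wiberg bond orders in the IAO basis and charges are IAO charges, at B3LYP-D3(BJ)/def2-SVP. For the two new bonds, the bond order of C8-H9 at the transition state, 0.49, and that of C5-H1, 0.47, are about the same. For the two old ones, the bond order of H9-C9 at the transition state, 0.45, and that of H1-C1, 0.48, are about the same. How evenly is the change spread over the ring? The calculation finds a synchronicity of 0.98 at the transition state. Does charge move between the molecules on the way? In the computed populations partner A has given up 0.11 e of charge at the transition state. Averaged over the ring, the four forming and breaking bonds have made 51% of their change in bond order on average at the transition state. The blind forecast that the transition state would be central holds: this is a central transition state.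

What remains is the height, and a height needs a convention: energies are given in electronic energy at M06-2X/def2-TZVP//B3LYP-D3(BJ)/def2-SVP in the gas phase, unless something else is named, and a barrier is counted from the separated molecules. What does each molecule pay to reach its shape at the saddle point, and what comes back? At the level of the geometry, the 53.9 kcal/mol of electronic energy to distort partner A, the 17.1 kcal/mol of electronic energy to distort partner B and the electronic interaction energy of -26.4 kcal/mol between them add up to the barrier of 44.6 kcal/mol in electronic energy above the separated molecules at B3LYP-D3(BJ)/def2-SVP in the gas phase. What separates the two ends of the reaction? The two sides are linked by a -2.3 kcal/mol reaction energy in electronic energy between the separate, relaxed molecules of the two sides at M06-2X/def2-TZVP//B3LYP-D3(BJ)/def2-SVP in the gas phase. How high is the climb itself? The single point on the same geometry yields a barrier in electronic energy above the separated molecules at M06-2X/def2-TZVP//B3LYP-D3(BJ)/def2-SVP in the gas phase that comes to 52.3 kcal/mol. The blind forecast of 42.0 kcal/mol for the barrier in electronic energy above the separated molecules at M06-2X/def2-TZVP//B3LYP-D3(BJ)/def2-SVP in the gas phase came out 10.3 kcal/mol too low.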